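A: Two reactions side by side: the first reaction, `C=[C:9]([CH:3]=O)[C:5](C)(C)[CH3:11]>>C=[C:9]=[C:5](C)C.O=[CH:3][CH3:11]`, and the second reaction, `CC1(C)C(=O)[NH:4][CH2:1]1>>CC1(C)C(=O)[NH+:4]=[C-:1]1.[H][H]`.

B: Of the tert-butyl enal falling apart into an allene and acetaldehyde and the lactam giving off dihydrogen from its ring methylene, do the two barriers lie close in electronic energy, and which stands higher in free energy?

A: Start on the left of the first reaction, `C=[C:9]([CH:3]=O)[C:5](C)(C)[CH3:11]`. It is an enal with no ring: a terminal methylene is double-bonded to C9, and C9 also bears a formyl group and a tert-butyl group. C3 is the formyl carbon, double-bonded to oxygen and carrying one hydrogen. C5 is the quaternary carbon of the tert-butyl group, and C11 is one of its three methyl carbons.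

B: Follow C11 and name the bonds around it.

A: C5-C11 breaks and C11-C3 forms, so that methyl group leaves the quaternary carbon and ends up on the formyl carbon. In the same step C9-C3 breaks, which takes the formyl carbon off the alkene, and C5-C9 rises to a double bond. C3, C9, C5 and C11 form a ring of four atoms at the transition state.

B: Take the formyl group, C3 with its oxygen and its hydrogen, over to the right-hand side.

A: It keeps both. With C11 now on it, C3 is the carbonyl carbon of acetaldehyde, `O=[CH:3][CH3:11]`. The other product is `C=[C:9]=[C:5](C)C`, an allene: C9 stands between the methylene end and C5 with a double bond to each, and C5 keeps the two other methyl groups. What the right-hand side has that the left lacked is a pair of cumulated double bonds at C9 and a methyl group on a carbonyl carbon.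

B: The three hydrogens on C11 travel with it. Count the bonds to hydrogen on both sides.

A: Twelve on the left: two on the methylene, one on C3, six on the two methyl groups that stay on C5, three on C11. The same twelve stand on the right, spread over the two products.

B: Now the second reaction's ring, `CC1(C)C(=O)[NH:4][CH2:1]1`, starting at N4.

A: N4 carries one hydrogen and is bonded to a carbonyl carbon. The molecule is a lactam. The ring has four atoms: N4, the carbonyl carbon, a carbon bearing two methyl groups, and C1. C1 is the ring methylene, with H1a and H1b on it, and it lies between N4 and the dimethyl carbon.

B: H1a and H1b share C1. Take their bonds.

A: C1-H1a breaks, C1-H1b breaks and H1a-H1b forms, so both hydrogens leave C1 in one molecule. That molecule is `[H][H]`. C1-N4 rises to a double bond in the same step. At the transition state three of the four named atoms form a ring, and a bond that changes lies outside it. The lactam ring itself stays whole: the dimethyl carbon, the carbonyl carbon, N4 and C1 are all still in it, and the carbon-oxygen double bond stands untouched.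

B: Read the formal charges on N4 and C1 in `CC1(C)C(=O)[NH+:4]=[C-:1]1`.

A: N4 bears a plus and keeps its hydrogen. C1 bears a minus and has two neighbours left, N4 through the double bond and the dimethyl carbon through the ring bond. The lactam on the left carries no formal charge. Neither does any species of the first reaction. Of the nine bonds to hydrogen on the left of the second reaction, six sit on the methyl groups, two on C1 and one on N4; the charged ring keeps seven of them.

B: Put the bonds that change at the enal's formyl group beside those at the lactam's ring methylene.

A: In each reaction one bond forms, two break and one rises to a double bond. All four named atoms of the first reaction are carbons; the second reaction's are a carbon, a nitrogen and two hydrogens. The enal splits its carbon skeleton into two products with heavy atoms in each, eight heavy atoms in all. The lactam keeps its seven heavy atoms in one ring-bearing piece and sheds two hydrogens. The enal holds one oxygen, the lactam an oxygen and a nitrogen.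

A: On the pairing of enal and lactam, in the second reaction a hydrogen is among the atoms whose bonds form or break, in the first reaction none is; both start from one molecule and end as more than one; the two are paired because their electronic barriers lie within 5.0 kcal/mol, their heavy atoms within three, they share no molecule and are not of one class. The level is ωB97M-V/def2-TZVP on geometries from B3LYP-D3(BJ)/def2-SVP in the gas phase throughout; each barrier is counted from the minimum at the reactant end of the path. Zero-point and thermal terms come from a frequency calculation at B3LYP-D3(BJ)/def2-SVP, at 298.15 K. For the first reaction, in kcal/mol: 94.7 in electronic energy, 90.6 with zero-point energy, 90.9 as an enthalpy, 90.1 as a free energy (harmonic, 1 atm), 90.2 as a free energy (low modes after Grimme, 1 M). The second reaction's barrier in kcal/mol: electronic energy 94.6; with zero-point energy 88.1; enthalpy 88.2; free energy (harmonic, 1 atm) 88.2; free energy (low modes after Grimme, 1 M) 88.1.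

B: The carbonyl oxygen of the lactam and the methylene end of the enal stand unlabelled on both sides of their drawings.

A: Moving the standard state from 1 atm to 1 M leaves both free-energy barriers as they are: in each reaction one species goes in and one saddle point comes out. Apart from the standard state, the last step moves the first reaction's barrier by about 0.0 and the second's by about 0.0 kcal/mol: the low modes' treatment after Grimme. In electronic energy the two barriers lie within 1.0 kcal/mol of each other; in free energy (low modes after Grimme, 1 M) the first reaction's is the higher by 2.1 kcal/mol. Step by step, the first reaction's barrier less the second's changes by +2.4 with zero-point energy, by +0.2 on the way to enthalpy, by -0.8 on the way to free energy and by +0.2 kcal/mol in the last step: together +2.0 kcal/mol, from +0.1 kcal/mol in electronic energy to +2.1 kcal/mol in free energy (low modes after Grimme, 1 M); a plus raises the first reaction's barrier against the second's. The largest of the four parts is that of zero-point energy; that step leads in 81 of every 100 pairs of this kind (a hydrogen at the changing bonds in one reaction alone; both from one molecule to more than one) drawn as this one is, computed alike, in which one step leads at all; the parts of zero-point energy and of the step to free energy have opposite signs. Adding zero-point energy moves the second reaction's barrier by -6.5 and the first reaction's by -4.1 kcal/mol: the second reaction's step is the lower by 2.4 kcal/mol.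

B: C1-H1a sits on the ring carbon C1, the carbon bonded to N4 in the lactam ring.

A: Above 2,500 cm-1 the first reaction has twelve modes in the reactant and twelve at the saddle point, the second nine and seven; in both the first count equals the number of bonds to hydrogen atoms; C1-H1a and C1-H1b, the two bonds to hydrogen that break in the second reaction, stand beside two such modes that are missing at its saddle point; the first reaction has no bond to hydrogen that breaks and keeps every such mode.

B: The tert-butyl group holds nine of the enal's twelve bonds to hydrogen, and the two methyl groups of the lactam hold six of its nine.

A: Stretches of the bonds to hydrogen on one side, everything else on the other: the first reaction's zero-point step has -0.3 from the modes above 2,500 cm-1 and -3.8 kcal/mol from all other modes together, the second's -8.8 and +2.3 kcal/mol: the part of the modes above 2,500 cm-1 is the lower in the second reaction, by 8.5 kcal/mol.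

B: In the lactam drawing, H1a and H1b start on C1 and end bonded to each other.

A: Taking our own pair, the enal beside the lactam, as in 82 of 100 pairs of this kind, the reaction with a hydrogen among the atoms whose bonds form or break has the lower zero-point step; this share is counted over all pairs of the kind, and asks only which zero-point step is the lower.

A: The modes above 2,500 cm-1 are the stretches of the bonds to hydrogen; in the second reaction the two bonds to hydrogen that break have no such stretch at the saddle point, and these stretches' zero-point energy comes off the barrier; the modes above 2,500 cm-1 put 8.5 kcal/mol between the two zero-point steps, and all other modes together take back 6.1 kcal/mol of it.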